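In `O[C:5](O)=[O:6].C[CH:3](N)N>>C[C:3](N)(N)[C:5](O)(O)[OH:6]`, C3 of the diamine carries a methyl group, two amino groups and H3, its one hydrogen, while C5 of carbonic acid carries two hydroxyl groups and is double-bonded to O6. A class means here the same pattern of bonds that form, break or change their order, between the same elements; its members are steps of two public data sets, computed anew.

The step starts from two separate molecules and ends in one, and nothing leaves: every atom drawn on the left stands again on the right. Reading across the arrow, C3 and C5 are the two carbons that become joined, and C3-C5 forms. The only carbon-carbon bond in either molecule as drawn is the one from C3 to its methyl group, and that bond stays as it is. H3 is the atom that changes partner: C3-H3 breaks and H3-O6 forms, which takes the hydrogen from a carbon of one molecule to an oxygen of the other. The oxygen that receives it is O6, the doubly bonded oxygen of the acid, and C5-O6 drops to a single bond. The two hydroxyl groups on C5 keep their hydrogens and take part in none of these changes. The two amino groups on C3 stay in place in the same way, each with its hydrogens as drawn. The four changing bonds all lie among four atoms: C3, C5, O6 and H3. At the saddle point these reacting atoms form a ring of four atoms. The product is an open chain of two central carbons: C3 now bears C5 where it bore H3, and C5 now bears three hydroxyl groups, the new one being O6 with the former H3.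

Both barriers are electronic energies in the gas phase, counted from the separated molecules, on geometries from B3LYP-D3(BJ)/def2-SVP. Between B3LYP/def2-SVP and B3LYP-D3(BJ)/def2-SVP this step's barrier moves by -6.0 kcal/mol: from 82.4 kcal/mol to 76.4 kcal/mol. Over 89 steps of the class, computed alike, that change has a median of -4.8 kcal/mol; its middle eight tenths run from -6.6 kcal/mol to -3.8 kcal/mol: this step lies inside that span. For a next step of this class computed alike: add the class's median to the barrier at B3LYP/def2-SVP and allow for 1.8 kcal/mol: in eight of ten or more of these steps the sum lay that near the barrier at B3LYP-D3(BJ)/def2-SVP. This step's own sum, 77.6 kcal/mol, misses its barrier at B3LYP-D3(BJ)/def2-SVP by 1.2 kcal/mol: within the allowance; without the median added the miss is 6.0 kcal/mol; this step is one of the 89 steps counted.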